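In `COC(=O)C[C:4]([CH2:3][CH2:6][CH:2]=[CH2:7])=[CH2:8]` six carbon atoms carry the change: C8, C4, C3, C6, C2 and C7, joined in this sequence as a chain with a double bond at each end. C4 is the one reacting atom with a substituent, a methylene group that leads on to a methyl ester; C8 and C7 are terminal methylene ends, and C2 bears a single hydrogen. In the step, C7-C8 forms. C6-C3 breaks. C3-C4 rises to a double bond and C2-C6 rises to a double bond, while C4-C8 drops to a single bond and C7-C2 drops to a single bond. The ester-bearing arm stays on C4 throughout, and the product `C=CCCC(=C)CC(=O)OC` is drawn as the same compound as the reactant, with the atoms in exchanged roles. At the transition state the reacting atoms form a ring of six atoms in the boat shape.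

The forecaster reasoned that a product identical to the reactant should leave the reaction energy essentially at zero. It expected any deviation to come from a different conformer of the same molecule. For the barrier, the forecaster argued that the boat shape would suffer from eclipsing along the forming and breaking bonds and from repulsion between C4 and C2 across the ring, so that it should lie above a chair alternative. The forecaster thought that the alkyl-type arm on C4 would bring the barrier down slightly by stabilising the allyl-like fragments. The ester was thought to count for little electronically, since it should be too remote from the reacting carbons.

A convention comes before any energy: barriers are counted from the reactant at its lowest located minimum; unless something else is named they are given in electronic energy, in the gas phase, at ωB97M-V/def2-TZVP//B3LYP-D3(BJ)/def2-SVP. For the balance between the two sides, the blind forecast of 0.3 kcal/mol for the reaction energy in electronic energy between the separate, relaxed molecules of the two sides at ωB97M-V/def2-TZVP//B3LYP-D3(BJ)/def2-SVP in the gas phase came out 0.3 kcal/mol too high, which counts as a hit. The climb to the boat saddle point comes out as a 45.2 kcal/mol barrier in electronic energy above the reactant at its lowest located minimum at ωB97M-V/def2-TZVP//B3LYP-D3(BJ)/def2-SVP in the gas phase. The blind forecast of 40.0 kcal/mol for the barrier in electronic energy above the reactant at its lowest located minimum at ωB97M-V/def2-TZVP//B3LYP-D3(BJ)/def2-SVP in the gas phase came out 5.2 kcal/mol too low.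

The starting point of the count can be chosen differently. Following the path back from the saddle point leads to a minimum of its own, and counting from there yields a 44.4 kcal/mol barrier in electronic energy above the minimum at the reactant end of the path at ωB97M-V/def2-TZVP//B3LYP-D3(BJ)/def2-SVP in the gas phase.

The level of theory is the other setting that can be varied while the structures stay fixed: on the geometries optimised at B3LYP-D3(BJ)/def2-SVP, the saddle point's and those of the minima on both sides, the barrier in electronic energy above the reactant at its lowest located minimum in the gas phase comes to 39.3 kcal/mol at B3LYP-D3(BJ)/def2-SVP, 43.4 kcal/mol at M06-2X/def2-TZVP, 45.6 kcal/mol at ωB97X-D/6-311+G(d,p), 46.5 kcal/mol at ωB97X-D/def2-SVP and 45.2 kcal/mol at ωB97M-V/def2-TZVP. Each of these can be referred to the level of the geometries. Set against B3LYP-D3(BJ)/def2-SVP, M06-2X/def2-TZVP//B3LYP-D3(BJ)/def2-SVP raises the barrier, counted from the reactant at its lowest located minimum, by 4.1 kcal/mol, both in electronic energy in the gas phase. Set against B3LYP-D3(BJ)/def2-SVP, ωB97X-D/6-311+G(d,p)//B3LYP-D3(BJ)/def2-SVP raises the barrier, counted from the reactant at its lowest located minimum, by 6.3 kcal/mol, both in electronic energy in the gas phase. Set against B3LYP-D3(BJ)/def2-SVP, ωB97X-D/def2-SVP//B3LYP-D3(BJ)/def2-SVP raises the barrier, counted from the reactant at its lowest located minimum, by 7.2 kcal/mol, both in electronic energy in the gas phase.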